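Start with the groups on the reacting atoms in `O=[C:6]1[CH2:5][CH2:7][C@@H:9]1c1ncco1>>O=[C:6]=[CH2:5].c1coc([CH:9]=[CH2:7])n1`. What sits where? C6 carries the carbonyl oxygen, C5 and C7 each carry two hydrogens, and C9 carries one hydrogen and an oxazole ring, joined through the ring carbon that stands between the ring nitrogen and the ring oxygen. The step drawn here, read from left to right, is a [2+2] cycloreversion of a cyclobutanone to a ketene and an alkene.

Now read the reactant, `O=[C:6]1[CH2:5][CH2:7][C@@H:9]1c1ncco1`, with your finger on the drawing. Four carbons make up its ring, and you can trace them in order: C6 to C5, C5 to C7, C7 to C9, C9 back to C6. The oxazole is attached at C9, right next to the carbonyl carbon C6, and C9 is the one stereocentre of the molecule as drawn. One molecule stands on the left, two stand on the right.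

Which bonds have to go? Two of the four ring bonds: C5-C7 breaks and C9-C6 breaks. Look at those two bonds on the drawing, and you see that they share no atom. Which carbons stay joined, then? C5 stays bonded to C6, and C7 stays bonded to C9.

What is new on the right? In the ketene, `O=[C:6]=[CH2:5]`, C5-C6 rises to a double bond, and C6 now bears only that double bond and its oxygen. In the alkene, `c1coc([CH:9]=[CH2:7])n1`, C7-C9 rises to a double bond, with the oxazole and one hydrogen on C9, and the drawn product has no stereocentre. And the oxazole ring itself? Its atoms and bonds are drawn the same on both sides.

Both barriers count from the reactant at its lowest located minimum, at B3LYP-D3(BJ)/def2-SVP, with geometries and harmonic frequencies of that level, as an ideal gas at 298.15 K and 1 atm; in this class one molecule passes through the saddle point.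

A Gibbs free energy of activation adds to the electronic barrier the changes in zero-point energy, thermal enthalpy and, times minus the temperature, entropy.

49.1 kcal/mol in electronic energy, 47.2 kcal/mol in free energy: a correction of -1.9 kcal/mol.

In the 44 reactions counted for this class the median correction is -1.9 kcal/mol, four in five from -2.7 kcal/mol to -1.4 kcal/mol; here it lies inside that range.

Taking 1.9 kcal/mol off the electronic barrier of each of these reactions gave the one in free energy to within 0.8 kcal/mol in at least four cases in five: the margin to keep.

Here: 47.2 kcal/mol with the median correction, 47.2 kcal/mol by the calculation: 0.0 kcal/mol apart, inside the margin.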